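A: On seeing `[CH2:1]=[CH:5][O:3][CH2:8][C:2](=[CH2:6])c1ccccn1` and `C=C(CCC=O)c1ccccn1`, the forecaster thought of a sigmatropic shift of an allyl vinyl ether that would run through a chair.

B: Let us fix the atoms before we go on. Which six are involved?

A: O3, C5, C1, C6, C2 and C8. O3 is joined to the methylene C8 on one side and to the vinyl carbon C5 on the other. C5 carries the terminal methylene C1. C8 is joined to C2, and C2 carries the terminal methylene C6 and the pyridyl ring.

B: And the bonds, as drawn?

A: C1-C6 forms. O3-C8 breaks. C5-O3 rises to a double bond, which gives the aldehyde. C8-C2 rises to a double bond as well. C1-C5 drops to a single bond, and C2-C6 drops to a single bond.

B: What did the forecaster make of the pyridyl group on C2?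

A: The forecaster reasoned that the aryl group would stabilise the transition state somewhat. It expected the barrier to lie a little under that of the unsubstituted ether. The ring nitrogen was thought to be too remote to take part.

B: And the geometry at the saddle point?

A: The forecaster pictured a long forming carbon-carbon contact and a stretched carbon-oxygen bond. It reasoned that both changes would be only partly made while the product would lie strongly below the reactant. The forecaster concluded that the transition state should be central.

B: Then to the optimised structures. I would begin with the new carbon-carbon contact.

A: The ring of six reacting atoms is a chair, and the saddle point has C1-C6 at 2.26 Å at the transition state. On that distance, the forecast of 2.25 Å for C1-C6 is 0.01 Å shorter than the calculated value and counts as a hit. For scale, the finished bond appears as C1-C6 at 1.54 Å at the product end of the path.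

B: Now the ether bond.

A: It starts as O3-C8 at 1.43 Å at the reactant end of the path. The calculation finds O3-C8 at 1.83 Å at the transition state. The forecast of 1.92 Å for O3-C8 is 0.09 Å longer than the calculated value and counts as a hit.

B: Lengths alone do not tell me how much bonding is left. What are the bond orders, and how are they defined?

A: A word on definitions: the charges are IAO charges and the bond orders are of Wiberg's kind, in the IAO basis, at B3LYP-D3(BJ)/def2-SVP. The structure at the top shows C1-C6 with a bond order of 0.34 at the transition state and O3-C8 with a bond order of 0.50.

B: And the four bonds that only change their order?

A: On the vinyl ether side there are C5-O3 with a bond order of 1.35 and C1-C5 with a bond order of 1.52. On the allyl side there are C8-C2 with a bond order of 1.31 and C2-C6 with a bond order of 1.47.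

B: Does charge move onto the oxygen on the way?

A: The oxygen carries -0.34 e on O3 at the reactant end of the path and -0.41 e on O3 at the transition state. Its partner in the breaking bond has -0.04 e on C8 at the reactant end of the path and -0.11 e on C8 at the transition state.

B: How far along are the two main bonds, as shares of their whole change?

A: C1-C6 has made 35% of its change in bond order, and O3-C8 has made 46% of its change in bond order. On average the two forming and breaking bonds stand at 40% of their change in bond order. As to where the saddle point lies, the blind forecast that the transition state would be central holds: this is a central transition state.

B: Is there any stop on the way?

A: The path runs in one stage.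

B: That leaves the energies. Under which convention?

A: Here energies are given in electronic energy at ωB97M-V/def2-TZVP//B3LYP-D3(BJ)/def2-SVP in the gas phase, unless something else is named, and a barrier is counted from the minimum at the reactant end of the path. The two ends of the path are separated by a reaction energy of -18.8 kcal/mol in electronic energy between the minima at the two ends of the path at ωB97M-V/def2-TZVP//B3LYP-D3(BJ)/def2-SVP in the gas phase.

B: And the height of the climb?

A: The chair costs a barrier in electronic energy above the minimum at the reactant end of the path at ωB97M-V/def2-TZVP//B3LYP-D3(BJ)/def2-SVP in the gas phase that comes to 29.3 kcal/mol. Against this, the blind forecast of 28.0 kcal/mol for the barrier in electronic energy above the minimum at the reactant end of the path at ωB97M-V/def2-TZVP//B3LYP-D3(BJ)/def2-SVP in the gas phase lies 1.3 kcal/mol under the calculated value and counts as a hit.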